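`CC/[CH:7]=[CH:6]/[CH2:9][SiH:1](C)C>>CC[C@H:7]([CH:6]=[CH2:9])[SiH:1](C)C`

`CC(C)(C)/[CH:7]=[CH:6]/[CH2:9][SiH:1](C)C>>CC(C)(C)[C@H:7]([SiH:1](C)C)[CH:6]=[CH2:9]`

The pair shown is made of two reactions of a single class: each time, from left to right as drawn, a 1,3-silyl shift of an allylsilane.

The single change between the two structures lies on C7: the ethyl member carries an ethyl group there, the tert-butyl member a tert-butyl group. The left-hand side of each reaction is an allylsilane. Si1, bearing two methyl groups and a hydrogen, is bonded to the methylene carbon C9; C9 is bonded to C6, and C6 is double-bonded to C7. The right-hand side is an isomer with a terminal vinyl group, in which Si1 is bonded to C7, and C7 is a stereocentre. In both members the new bond Si1-C7 forms, and Si1-C9 breaks. C9-C6 rises to a double bond, and C6-C7 drops to a single bond. The varied group stands directly on C7, an atom whose bonds change, on both sides of each reaction. On the left-hand side, the three atoms C7, C6 and C9 lie between this group and Si1. On the right-hand side, the group and Si1 are both bonded to C7, and C7 alone lies between them.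

Two reaction energies within 1.0 kcal/mol of each other are too close to call; otherwise the more negative one is named as the lower; gas phase and electronic energy are common to the four reaction energies; a reaction energy is, for both members, the difference between the reactant and the product, each at its lowest located minimum, left-hand side subtracted from right-hand side; the structures of reactants and products were optimised once, at B3LYP-D3(BJ)/def2-SVP, and both levels use them.

At B3LYP-D3(BJ)/def2-SVP the ethyl member shows a reaction energy of 2.9 kcal/mol, the tert-butyl member one of 4.2 kcal/mol; the difference comes to 1.3 kcal/mol, and the lower value belongs to the ethyl member.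

At ωB97M-V/def2-TZVP, 2.6 kcal/mol is computed as the reaction energy of the ethyl member, 4.0 kcal/mol as that of the tert-butyl member; the ethyl member's reaction energy is the lower of the two, by 1.4 kcal/mol.

Subtracting the ethyl member's reaction energy from the tert-butyl member's gives the energy of a formal exchange: the tert-butyl member's reaction forwards, the ethyl member's backwards.

Putting ωB97M-V/def2-TZVP in place of B3LYP-D3(BJ)/def2-SVP shifts the ethyl member's reaction energy by -0.3 kcal/mol and the tert-butyl member's by -0.2 kcal/mol; the difference was +1.3 kcal/mol and becomes +1.4 kcal/mol: a change of 0.1 kcal/mol.

From 198 reactions of this class 257 pairs were formed and counted: 0.6 kcal/mol is the median size of a difference's change, 0.8 kcal/mol that of a reaction energy's shift; in eight pairs out of ten the change is 1.6 kcal/mol or less; a lower member is named at B3LYP-D3(BJ)/def2-SVP in 145 pairs; at ωB97M-V/def2-TZVP that member stays lower in 99, gives way in none, and the call is too close in 46; the pairs counted for the class include this pair.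

Given a further pair from this class, the difference at B3LYP-D3(BJ)/def2-SVP serves as the estimate at ωB97M-V/def2-TZVP, to within 1.6 kcal/mol eight times out of ten; the lower member stays the lower in 99 of 145 pairs that can be ranked; one reaction energy alone shifts by 0.8 kcal/mol in the median, more than the 0.6 kcal/mol of a difference but short of double; what is measured is the change of level, not the error of either level.

This pair's own difference changes by 0.1 kcal/mol between the two settings, within the rule's 1.6 kcal/mol; at B3LYP-D3(BJ)/def2-SVP as at ωB97M-V/def2-TZVP, the lower reaction energy belongs to the ethyl member.

How often such an estimate holds was counted on some computed cases of the class; for further cases it may hold less often.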